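We start with the groups around the reacting atoms in `O[CH3:3].[H]/[N:6]=[CH:7]/[CH:4]=[C:9]=C>>C=[C:9](/[CH:4]=[CH:7]\[NH2:6])[CH2:3]O`. In the alcohol on the left, C3 bears the hydroxyl group and also the hydrogen H3. In the other molecule, N6 carries a hydrogen of its own and is doubly bonded to C7. C7 is joined to C4, C4 is doubly bonded to C9, and C9 is doubly bonded to a methylene end.

Now we read across to the product. C3-C9 is a new bond, and the hydroxyl group stays on C3. H3 passes from C3 to N6: the C3-H3 bond breaks and the N6-H3 bond forms. Along the chain, N6-C7 drops to a single bond, C4-C7 rises to a double bond, and C9-C4 drops to a single bond. The methylene end keeps its double bond to C9. So two bonds form and one breaks.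

At the saddle point the reacting atoms form a ring of six atoms: C3, H3, N6, C7, C4 and C9. We take that saddle point and the minima on both sides as optimised at B3LYP-D3(BJ)/def2-SVP, and every other level here is a single point on those geometries.

How high is the barrier for this step? And how far does that number differ from level to level?

The level is B3LYP-D3(BJ)/def2-SVP in the gas phase and the energies are given in electronic energy, unless something else is named; a barrier is counted from the separated molecules. The optimising level itself gives a barrier of 34.5 kcal/mol in electronic energy above the separated molecules at B3LYP-D3(BJ)/def2-SVP in the gas phase. Now we go through the single points, one level after another. The first brings a barrier of 40.9 kcal/mol in electronic energy above the separated molecules at B3LYP/def2-SVP//B3LYP-D3(BJ)/def2-SVP in the gas phase. The second comes to a barrier of 42.9 kcal/mol in electronic energy above the separated molecules at M06-2X/def2-TZVP//B3LYP-D3(BJ)/def2-SVP in the gas phase. The third stands at a barrier of 44.0 kcal/mol in electronic energy above the separated molecules at ωB97M-V/def2-TZVP//B3LYP-D3(BJ)/def2-SVP in the gas phase.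

Now we hold each single point against the optimising level, in the same order. Set against B3LYP-D3(BJ)/def2-SVP, B3LYP/def2-SVP//B3LYP-D3(BJ)/def2-SVP raises the barrier, counted from the separated molecules, by 6.4 kcal/mol, both in electronic energy in the gas phase. For the second single point, set against B3LYP-D3(BJ)/def2-SVP, M06-2X/def2-TZVP//B3LYP-D3(BJ)/def2-SVP raises the barrier, counted from the separated molecules, by 8.4 kcal/mol, both in electronic energy in the gas phase. And for the third, set against B3LYP-D3(BJ)/def2-SVP, ωB97M-V/def2-TZVP//B3LYP-D3(BJ)/def2-SVP raises the barrier, counted from the separated molecules, by 9.5 kcal/mol, both in electronic energy in the gas phase.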